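`O=c1o[cH:3][cH:5][cH:7][c:1]1C(F)(F)F.CO[C:8]#[C:4]C>>CO[C:8]1=[C:4](C)[C@@H:3]2OC(=O)[C@@:1]1(C(F)(F)F)[CH:7]=[CH:5]2`

`O=c1o[cH:3][cH:5][cH:7][c:1]1C(F)(F)F.CS[C:8]#[C:4]C>>CS[C:8]1=[C:4](C)[C@@H:3]2OC(=O)[C@@:1]1(C(F)(F)F)[CH:7]=[CH:5]2`

Each of the two reactions drawn here, read from left to right, is a Diels-Alder reaction of a 2-pyrone with an alkyne.

Both the methoxy member and the methylthio member start from one molecule, a pyrone: a six-membered lactone ring of five carbons and one oxygen, with a carbonyl group beside the ring oxygen and a trifluoromethyl group on the next carbon along. In that ring the four carbons C1, C7, C5 and C3 make up the diene; C1 bears the trifluoromethyl group and stands next to the carbonyl carbon, and C3 stands next to the ring oxygen. The partner in each member is an alkyne with a methyl group on C4. In both reactions the bonds C1-C8 and C3-C4 form, and no bond breaks. C7-C5 rises to a double bond, C1-C7 and C5-C3 drop to single bonds, and C8-C4 drops to a double bond.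

The one group that is changed stands directly on C8, an atom that gains a bond: a methoxy group, joined through oxygen, in the methoxy member, and a methylthio group, joined through sulfur, in the methylthio member. Each product is a bridged bicyclic lactone with a new six-membered carbocycle. C1 and C3 are its bridgeheads, spanned by the C7-C5 double bond, the C8-C4 double bond, and the carbonyl group with the ring oxygen.

The geometries come from B3LYP-D3(BJ)/def2-SVP for both levels; the two barriers have one kind of zero: the separated molecules; a gap is called only where it is larger than 1.0 kcal/mol; the numbers compared are electronic energies in the gas phase.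

The methoxy member's barrier stands at 22.3 kcal/mol and the methylthio member's at 24.2 kcal/mol at M06-2X/def2-TZVP, a gap of 1.9 kcal/mol with the methoxy member as the lower.

At ωB97M-V/def2-TZVP the barrier is 21.3 kcal/mol for the methoxy member and 23.9 kcal/mol for the methylthio member; between the two lies a gap of 2.6 kcal/mol, the methoxy member being the lower.

The change from M06-2X/def2-TZVP to ωB97M-V/def2-TZVP moves the methoxy member's barrier by -1.0 kcal/mol and the methylthio member's by -0.3 kcal/mol: the gap (the methylthio member's barrier less the methoxy member's) goes from +1.9 kcal/mol to +2.6 kcal/mol and so moves by 0.7 kcal/mol.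

Among 533 counted pairs that 315 reactions of the class form, barriers move by 0.5 kcal/mol in the median, gaps by 0.3 kcal/mol, each taken without its sign; in eight of ten pairs the gap moves by 0.6 kcal/mol at most; counted over the 319 pairs whose gap is called at M06-2X/def2-TZVP: the same order at ωB97M-V/def2-TZVP in 273, the other order in none, too close to call in 46; this pair is among those counted.

Where a further pair of the class comes in, take the gap at M06-2X/def2-TZVP as the estimate of the gap at ωB97M-V/def2-TZVP, usually to within 0.6 kcal/mol; the barriers themselves move somewhat further: 0.5 kcal/mol in the median against 0.3 kcal/mol, less than twice as far; none of these numbers says how accurate either level is.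

For this pair the gap's move is 0.7 kcal/mol: beyond the 0.6 kcal/mol of eight in ten; the order of the two holds, with the methoxy member the lower at M06-2X/def2-TZVP as at ωB97M-V/def2-TZVP.

How often such an estimate holds was counted on some computed cases of the class; for further cases it may hold less often.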